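`COC(=O)[C:8]1=[C:2](c2ccc([N+](=O)[O-])cc2)[CH2:6][C:3](=[O:7])[CH2:9]1>>COC(=O)[C:8]([C:2](c1ccc([N+](=O)[O-])cc1)=[CH2:6])=[CH2:9].[C-:3]#[O+:7]`

Groups, straight off the drawing. C8 carries a methoxycarbonyl group, and C2, its partner in the ring double bond, carries a phenyl ring with a nitro group para to the point of attachment. C6 and C9 are bare methylene carbons with two hydrogens each. C6 stands between C2 and the carbonyl carbon C3, and C9 stands between C8 and C3. Beyond its two ring bonds, C3 bears nothing but the carbonyl oxygen O7.

The starting molecule is a cyclic ketone, a five-membered ring of C8, C2, C6, C3 and C9 with one double bond in the ring. One molecule goes in and two come out. C6-C3 breaks and C9-C3 breaks in the same step, C3-O7 rises to a triple bond, and C3 leaves the ring with O7 as carbon monoxide. The other product is an open-chain diene: C6-C2 rises to a double bond, C8-C9 rises to a double bond, and C2-C8 drops to a single bond. C6 and C9 are now methylene ends.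

32 reactions that we have computed ourselves make up a card (the numbers of one class's reactions, counted together) of this reaction's class: each is, as drawn, a cheletropic loss of carbon monoxide from a cyclic ketone to a diene; all of them start from a 3-cyclopentenone with a chloro, methoxycarbonyl, methyl, phenyl or trifluoromethyl group on one double-bond carbon and an aryl or hetaryl group on the other. Among the card's reactions the group on the other double-bond carbon changes. Measured from the minimum at the reactant end of the path, every barrier here is an electronic energy at ωB97M-V/def2-TZVP//B3LYP-D3(BJ)/def2-SVP in the gas phase. The card's median barrier is 57.3 kcal/mol, and eight of ten of its barriers lie between 55.0 kcal/mol and 58.1 kcal/mol. Estimating each member by the median of all the others gives a mean absolute error of 0.9 kcal/mol, and 81% of the members come out within two kcal/mol. The estimate for this reaction is 57.3 kcal/mol: the median of the members beside it. Computed, this reaction's barrier comes to 54.7 kcal/mol. Of the card's barriers eight in ten fill a range, and this one lies under its lower end. The estimate missed by 2.6 kcal/mol, too high; that is larger than the card's mean error of 0.9 kcal/mol. Of the two breaking bonds the card counts, in each reaction, the shorter and the longer; at the saddle point, for the shorter breaking bond (C9-C3 here) the card's middle eight tenths run from 2.07 Å to 2.12 Å, the card's estimate is 2.09 Å, the calculated length 2.08 Å; for the longer breaking bond (C6-C3 here) the card's middle eight tenths run from 2.13 Å to 2.19 Å, the card's estimate is 2.16 Å, the calculated length 2.19 Å.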